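For the step `Fc1ccc([C:9](=[O:3])/[CH:7]=[C:6](/C(F)(F)F)[O:8][SiH3:4])cc1>>Fc1ccc(/[C:9]([O:3][SiH3:4])=[CH:7]/[C:6](C(F)(F)F)=[O:8])cc1`, how high is the barrier, and how far does that number differ from one level of theory to the next on the same optimised structures?

On the left side, C9 carries the fluorophenyl ring and the carbonyl oxygen O3, while C6 carries the trifluoromethyl group and O8, and O8 carries the silyl group. C7, with its one hydrogen, links C9 and C6. On the right side the silyl group stands on O3, and O8 is the carbonyl oxygen on C6. The fluorophenyl ring and the trifluoromethyl group stay on their carbons on both sides. So O3-Si4 forms and O8-Si4 breaks, in the same step. In the drawing, C6-O8 rises to a double bond and O3-C9 drops to a single bond; C9-C7 rises to a double bond and C7-C6 drops to a single bond.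

As drawn, from left to right, this step is a 1,5-shift of a silyl group between the two oxygens of a silyl enol ether of a 1,3-dicarbonyl compound.

The saddle point and the minima on both sides were optimised at B3LYP-D3(BJ)/def2-SVP, and each other level is a single point on those structures. Three questions stay open. How high does the saddle point stand above the reactant? What is the energy gap between the two sides? How far does a change of level move the barrier?

The level is B3LYP-D3(BJ)/def2-SVP in the gas phase and the energies are given in electronic energy, unless something else is named; a barrier is counted from the reactant at its lowest located minimum. The silyl group crosses from O8 to O3 over a barrier of 5.8 kcal/mol in electronic energy above the reactant at its lowest located minimum at B3LYP-D3(BJ)/def2-SVP in the gas phase. The balance of the step is a 0.9 kcal/mol reaction energy in electronic energy between the separate, relaxed molecules of the two sides at B3LYP-D3(BJ)/def2-SVP in the gas phase.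

The first single point takes the structures as they stand and gives a barrier of 7.8 kcal/mol in electronic energy above the reactant at its lowest located minimum at M06-2X/6-311+G(d,p)//B3LYP-D3(BJ)/def2-SVP in the gas phase. Its figure for the balance of the step is a 1.4 kcal/mol reaction energy in electronic energy between the separate, relaxed molecules of the two sides at M06-2X/6-311+G(d,p)//B3LYP-D3(BJ)/def2-SVP in the gas phase. How far is that barrier from the one on the optimised structures? In electronic energy in the gas phase, the change from B3LYP-D3(BJ)/def2-SVP to M06-2X/6-311+G(d,p)//B3LYP-D3(BJ)/def2-SVP raises the barrier, counted from the reactant at its lowest located minimum, by 2.0 kcal/mol.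

The second single point uses the same saddle point and the same minima, and it yields a barrier of 5.7 kcal/mol in electronic energy above the reactant at its lowest located minimum at ωB97M-V/def2-TZVP//B3LYP-D3(BJ)/def2-SVP in the gas phase. The balance of the step there is a 1.5 kcal/mol reaction energy in electronic energy between the separate, relaxed molecules of the two sides at ωB97M-V/def2-TZVP//B3LYP-D3(BJ)/def2-SVP in the gas phase. And the distance from the barrier on the optimised structures? In electronic energy in the gas phase, the change from B3LYP-D3(BJ)/def2-SVP to ωB97M-V/def2-TZVP//B3LYP-D3(BJ)/def2-SVP moves the barrier, counted from the reactant at its lowest located minimum, by 0.1 kcal/mol, which counts as about the same.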